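`O=[C:2]=[C:4](F)F.CC[C:3]#[C:9]OC(F)(F)F`

Which new bond answers when I swap one group on the alkyne carbon C9?

I begin with the drawing. The trifluoromethoxy member is `O=[C:2]=[C:4](F)F.CC[C:3]#[C:9]OC(F)(F)F>>CC[C:3]1=[C:9](OC(F)(F)F)[C:2](=O)[C:4]1(F)F`. The cyclobutyl member is `O=[C:2]=[C:4](F)F.CC[C:3]#[C:9]C1CCC1>>CC[C:3]1=[C:9](C2CCC2)[C:2](=O)[C:4]1(F)F`. I read the labels. The partner `O=[C:2]=[C:4](F)F` offers C2 and C4. The alkyne offers C3 and C9. Two bonds form, C2-C9 and C4-C3. C4-C2 drops to a single bond. C9-C3 drops to a double bond. The product carries a four-membered ring.

Now the one change. C9 holds either the trifluoromethoxy group or the cyclobutyl group. Everything else in the drawing is identical. C9 is an atom that gets a new bond, C2-C9. The change sits right on a reacting atom, then. C3, the other alkyne carbon, stands next to it and carries the ethyl group in both members.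

I have three questions. How high is each barrier? How far has each new bond come at each transition state? What charge sits on C9 and C3?

I settle the energy convention now. Unless something else is named, barriers are counted from the complex of the two partners and given in electronic energy, in the gas phase, at ωB97M-V/def2-TZVP//B3LYP-D3(BJ)/def2-SVP. For this swap, from the cyclobutyl member to the trifluoromethoxy member the barrier in electronic energy above the complex of the two partners at ωB97M-V/def2-TZVP//B3LYP-D3(BJ)/def2-SVP in the gas phase goes up by 4.7 kcal/mol, from 5.6 kcal/mol to 10.3 kcal/mol. I note that and go to the structures.

By bond order is meant the Wiberg bond order in the IAO basis, by charge the IAO charge, at B3LYP-D3(BJ)/def2-SVP. I begin with C2-C9, the bond at the group's own carbon. C2-C9 at the transition state of the trifluoromethoxy member, 2.00 Å, is longer than that bond at the transition state of the cyclobutyl member, 1.91 Å. Next I look at C4-C3, at the neighbouring carbon. C4-C3 at the transition state of the trifluoromethoxy member, 2.84 Å, is longer than that bond at the transition state of the cyclobutyl member, 2.74 Å. Inside each member, which of the two has come further? C2-C9 is further along than C4-C3 at the transition state of the trifluoromethoxy member. At the transition state of the cyclobutyl member, C2-C9 is further along than C4-C3. As for the place on the path, the transition state is early in both members.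

I move from distances to charges, and C9 comes up again. The charge on C9 at the transition state of the cyclobutyl member, -0.01 e, is more negative than that at the transition state of the trifluoromethoxy member, 0.13 e. I check its neighbour. The charge on C3 at the transition state of the cyclobutyl member, 0.05 e, is more positive than that at the transition state of the trifluoromethoxy member, 0.01 e. For the other partner, the two members are about the same in the charge on C4 and the charge on C2, all at the transition state.

Where does each step end? The reaction energy in electronic energy between the minima at the two ends of the path at ωB97M-V/def2-TZVP//B3LYP-D3(BJ)/def2-SVP in the gas phase for the cyclobutyl member, -70.9 kcal/mol, is higher than that for the trifluoromethoxy member, -82.5 kcal/mol.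

One question remains. Does the barrier go with the C2-C9 distance at the transition state?

In this pair the lower barrier in electronic energy above the complex of the two partners at ωB97M-V/def2-TZVP//B3LYP-D3(BJ)/def2-SVP in the gas phase goes with the shorter C2-C9 distance at the transition state.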